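I look at the drawing first: `CS(=O)(=O)[N:5]=[N+:7]=[N-:2].Brc1ccc([C:4]#[CH:1])cc1>>CS(=O)(=O)[n:5]1[n:7][n:2][c:4](-c2ccc(Br)cc2)[cH:1]1`. The azide `CS(=O)(=O)[N:5]=[N+:7]=[N-:2]` carries a methylsulfonyl group on N5. In the second reaction the azide `CC[N:5]=[N+:7]=[N-:2]` carries an ethyl group on that same atom. The alkyne `[CH:1]#[C:4]c1ccc(Br)cc1` is the same in both, with its bromophenyl ring on C4 and a hydrogen on C1. Two bonds form, N5-C1 and N2-C4, and a ring of five atoms closes. The change sits directly on an atom of a new bond.

Before any number, I take up the forecaster's view of this change. The forecaster reasoned that the methylsulfonyl group would pull electron density out of the azide and lower its empty orbital. It reasoned that this would bring the filled orbital of the alkyne closer to that empty orbital. The forecaster thought that the ethyl azide would have the ordinary barrier of an unactivated azide-alkyne cycloaddition. The forecaster argued that the sulfonyl group would also weaken the azide chain and make bending it cost less. The forecaster concluded that the methylsulfonyl azide would have the lower barrier and that the ethyl azide would sit above it by a definite gap.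

The level is ωB97M-V/def2-TZVP//B3LYP-D3(BJ)/def2-SVP in the gas phase, the energies are given in electronic energy and a barrier is counted from the separated molecules, unless something else is named. The blind forecast that the methylsulfonyl member would have the lower barrier does not hold: the barrier in electronic energy above the separated molecules at ωB97M-V/def2-TZVP//B3LYP-D3(BJ)/def2-SVP in the gas phase for the ethyl member, 19.8 kcal/mol, is lower than that for the methylsulfonyl member, 20.9 kcal/mol. On the size of the gap, the blind forecast of 3.0 kcal/mol for the gap by which the methylsulfonyl member would lie below the other, both barriers taken in electronic energy above the separated molecules at ωB97M-V/def2-TZVP//B3LYP-D3(BJ)/def2-SVP in the gas phase, came out 4.1 kcal/mol too large. I carry one difference forward: the barrier in electronic energy above the separated molecules at ωB97M-V/def2-TZVP//B3LYP-D3(BJ)/def2-SVP in the gas phase of the ethyl member lies 1.1 kcal/mol below that of the methylsulfonyl member. I check the same pair once more. The barrier in electronic energy above the separated molecules at B3LYP-D3(BJ)/def2-SVP in the gas phase for the methylsulfonyl member, 14.9 kcal/mol, and that for the ethyl member, 14.4 kcal/mol, are about the same.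

Now I go to the transition states. By bond order is meant the Wiberg bond order in the IAO basis, by charge the IAO charge, at B3LYP-D3(BJ)/def2-SVP. The changed group stands on N5. The bond to ask about is N5-C1, and then its partner N2-C4. At the transition state of the methylsulfonyl member, N5-C1 and N2-C4 are about equally far along. Now the ethyl azide: at the transition state of the ethyl member, N5-C1 and N2-C4 are about equally far along. I set the two members side by side. The two members are about the same in the share of its change in bond order that N5-C1 has made, the share of its change in bond order that N2-C4 has made and the charge on C4, all at the transition state. Where on the path do they stand? The transition state is early in both members. And where does the step end? The reaction energy in electronic energy between the separate, relaxed molecules of the two sides at ωB97M-V/def2-TZVP//B3LYP-D3(BJ)/def2-SVP in the gas phase for the methylsulfonyl member, -66.7 kcal/mol, is higher than that for the ethyl member, -76.3 kcal/mol.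

What differs at the saddle point? I turn to the charges, and I begin at N5, the atom that bears the group. The charge on N5 at the transition state of the ethyl member, -0.19 e, is more positive than that at the transition state of the methylsulfonyl member, -0.45 e. At the alkyne end, the methylsulfonyl member shows a charge of -0.17 e on C1 at the transition state of the methylsulfonyl member, and the ethyl member shows a charge of -0.19 e on C1 at the transition state of the ethyl member. Then I take N2, the terminal nitrogen of the azide. The charge on N2 at the transition state of the methylsulfonyl member, -0.11 e, is more positive than that at the transition state of the ethyl member, -0.17 e. Does the charge on N2 go along with the barrier here?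

In this pair the lower barrier in electronic energy above the separated molecules at ωB97M-V/def2-TZVP//B3LYP-D3(BJ)/def2-SVP in the gas phase goes with the more negative charge on N2 at the transition state.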